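Start at the reacting atoms of `C[C:3](=[O:4])[C:10](C(F)(F)F)=[C:2]=[O:7].CS(=O)(=O)/[N:9]=[CH:8]/C>>CS(=O)(=O)[N:9]1[C:2](=[O:7])[C:10](C(F)(F)F)=[C:3](C)[O:4][C@@H:8]1C`. In `C[C:3](=[O:4])[C:10](C(F)(F)F)=[C:2]=[O:7]`, C10 stands between two carbons: C3, the carbonyl carbon of an acetyl group, with O4 as its oxygen, and C2, which is doubly bonded both to C10 and to O7. C10 also carries the group that varies. In the partner `CS(=O)(=O)/[N:9]=[CH:8]/C`, C8 bears a methyl group and a hydrogen, and it is doubly bonded to N9, which bears a methanesulfonyl group.

Which bonds change in every member? Two bonds form: O4-C8 and C2-N9. C3-C10 rises to a double bond, while O4-C3, C10-C2 and C8-N9 each drops to a single bond. Every product is drawn with a six-membered ring. That ring holds N9, C2, C10, C3, O4 and C8, and the varied group stays on C10 within it.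

What differs from member to member? In each case a carbon of the varied group is bonded to C10. In `CCC(=C=O)C(C)=O` and `CC(=O)C(=C=O)CC#N` that carbon is a methylene carbon, and the cyanomethyl group has a cyano group where the ethyl group has its methyl end. In `CC(=O)C(=C=O)C(F)(F)F` that carbon bears three fluorines. In `CC(=O)C(=C=O)c1ncco1` it is a ring carbon that lies between the oxygen and the nitrogen of the oxazole ring.

How high is the climb for each member? Throughout, the level is ωB97M-V/def2-TZVP//B3LYP-D3(BJ)/def2-SVP in the gas phase and the energies are given in electronic energy, unless something else is named; a barrier is counted from the separated molecules. Computed side by side, the barrier in electronic energy above the separated molecules at ωB97M-V/def2-TZVP//B3LYP-D3(BJ)/def2-SVP in the gas phase for the trifluoromethyl member, 4.7 kcal/mol, is lower than that for the ethyl member, 7.4 kcal/mol. For the remaining pair, the barrier in electronic energy above the separated molecules at ωB97M-V/def2-TZVP//B3LYP-D3(BJ)/def2-SVP in the gas phase for the oxazol-2-yl member, 6.0 kcal/mol, and that for the cyanomethyl member, 5.1 kcal/mol, are about the same. Across the four members, the calculation spans a range of 2.7 kcal/mol between the lowest and the highest value of the barrier in electronic energy above the separated molecules at ωB97M-V/def2-TZVP//B3LYP-D3(BJ)/def2-SVP in the gas phase in the series.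

What does the whole step release in each case? For the overall step, in rising order of the reaction energy in electronic energy between the separate, relaxed molecules of the two sides at ωB97M-V/def2-TZVP//B3LYP-D3(BJ)/def2-SVP in the gas phase: the cyanomethyl member, -37.1 kcal/mol; the ethyl member, -34.4 kcal/mol; the oxazol-2-yl member, -33.3 kcal/mol, and the trifluoromethyl member, -33.0 kcal/mol, about the same.

How far have the bonds come at the transition state? Here bond orders are Wiberg bond orders in the IAO basis and charges are IAO charges, at B3LYP-D3(BJ)/def2-SVP. In the calculation, the transition state is early in all four members. For the new bond at N9, in rising order of the length of C2-N9 at the transition state: the trifluoromethyl member, 1.94 Å; the oxazol-2-yl member, 2.11 Å; the cyanomethyl member, 2.15 Å, and the ethyl member, 2.16 Å, about the same. At the new bond to O4, in rising order of the length of O4-C8 at the transition state: the ethyl member, 2.17 Å; the cyanomethyl member, 2.31 Å; the oxazol-2-yl member, 2.38 Å; the trifluoromethyl member, 2.75 Å.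

Which of the two new bonds has come further within a single member? At the transition state of the trifluoromethyl member, C2-N9 is further along than O4-C8, and C2-N9 and O4-C8 are about equally far along at the transition state of the ethyl member.

Does the O4-C8 distance go with the barrier?

Among the four members, in every pair that differs in both, the lower barrier in electronic energy above the separated molecules at ωB97M-V/def2-TZVP//B3LYP-D3(BJ)/def2-SVP in the gas phase goes with the longer O4-C8 distance at the transition state.

The next quantity is the charge on N9. The optimised structures carry -0.39 e on N9 at the transition state of the trifluoromethyl member and -0.49 e on N9 at the transition state of the oxazol-2-yl member. Alongside these stand -0.51 e on N9 at the transition state of the cyanomethyl member and -0.54 e on N9 at the transition state of the ethyl member.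

Does this charge go with the barrier?

Among the four members, in every pair that differs in both, the lower barrier in electronic energy above the separated molecules at ωB97M-V/def2-TZVP//B3LYP-D3(BJ)/def2-SVP in the gas phase goes with the less negative charge on N9 at the transition state.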